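I start with the atoms that react and what sits on them. The drawing is `COC(=O)[C:6]#[N+:9][S-:4].CC/[CH:7]=[CH:3]/C=O>>CC[C@@H:7]1[S:4][N:9]=[C:6](C(=O)OC)[C@H:3]1C=O`. On the left, C6 carries the methyl ester group and is triple-bonded to N9. N9 has a formal positive charge and is joined to S4, which has a formal negative charge. That makes a chain of three atoms, C6, N9 and S4, and its two ends are the atoms that take up new bonds. In the second molecule, C3 and C7 share the double bond, and each has one hydrogen. C3 carries the aldehyde group. C7 carries the ethyl group.

Now the right side. C6 is bonded to C3, and S4 is bonded to C7. So C6-C3 forms and S4-C7 forms: two new bonds. C3-C7 drops to a single bond. C6-N9 is drawn triple on the left and double on the right. The product is a ring of five atoms, with sulfur and nitrogen side by side. The ester, aldehyde and ethyl groups stay on the carbons that held them.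

The step drawn here, read from left to right, is a 1,3-dipolar cycloaddition of a nitrile sulfide to an alkene.

Three things are open for me: the place of the saddle point on the path, its height, and the way the two new bonds share the change. I fix my terms now. Energies are given in electronic energy at B3LYP-D3(BJ)/def2-SVP in the gas phase, unless something else is named, and a barrier is counted from the complex of the two partners. Charges are IAO charges and bond orders are Wiberg bond orders in the IAO basis.

I look at C6-C3 and S4-C7. 24% into the stretch of the path in which the bonds change, the electronic energy at B3LYP-D3(BJ)/def2-SVP in the gas phase stands at 6.4 kcal/mol above the complex of the two partners; C6-C3 is 2.43 Å long (bond order 0.14), S4-C7 is 2.83 Å long (0.17).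

Where does the transition state lie? The transition state comes at 33% of the stretch of the path in which the bonds change. Judged by how far the bond changes have come, the transition state is early.

How high does it stand? The calculation gives a barrier of 7.0 kcal/mol in electronic energy above the complex of the two partners at B3LYP-D3(BJ)/def2-SVP in the gas phase. Beside it stands a barrier of 9.0 kcal/mol in electronic energy above the complex of the two partners at ωB97M-V/def2-TZVP//B3LYP-D3(BJ)/def2-SVP in the gas phase.

Do C6-C3 and S4-C7 change together, or one after the other? S4-C7 and C6-C3 are about equally far along at the transition state. C6-C3 is half changed at 51% of the stretch of the path in which the bonds change, and S4-C7 is half changed at 52% of that stretch.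

I go back to the atoms C3, C6, S4 and C7, and to the two bonds between them. 97% into the stretch of the path in which the bonds change, the electronic energy at B3LYP-D3(BJ)/def2-SVP in the gas phase stands at 30.6 kcal/mol below the complex of the two partners; C6-C3 is 1.57 Å long (bond order 0.93), S4-C7 is 2.09 Å long (0.86).

At 97% of that stretch the path is not yet at its end: the energy there lies 8.1 kcal/mol above the minimum at the product end of the path. The calculation has a reaction energy in electronic energy between the minima at the two ends of the path at B3LYP-D3(BJ)/def2-SVP in the gas phase that comes to -38.7 kcal/mol. With the geometries unchanged, a better level, ωB97M-V/def2-TZVP, gives this step a reaction energy of -50.5 kcal/mol.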